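`C/[CH:1]=[N+:3](/C)[O-:5].FC(F)(F)[C:7]#[CH:6]`

The bonds at stake are C1-C7, O5-C6, C1-N3 and C7-C6, in `C/[CH:1]=[N+:3](/C)[O-:5].FC(F)(F)[C:7]#[CH:6]>>C[C@@H:1]1[N:3](C)[O:5][CH:6]=[C:7]1C(F)(F)F`. As drawn, from left to right, this step is a 1,3-dipolar cycloaddition of a nitrone to an alkyne. The nitrone is a chain of three atoms, C1, N3 and O5. C1 carries a methyl group and a hydrogen and is double-bonded to N3; N3 carries a second methyl group and the formal positive charge; O5 is bound to N3 alone and carries the formal negative charge. The alkyne is a terminal one: C6 carries a hydrogen, and C7 carries the trifluoromethyl group. The new C1-C7 bond joins the carbon end of the nitrone to the substituted alkyne carbon, and the new O5-C6 bond joins the oxygen to the carbon bearing the hydrogen. C1-N3 drops to a single bond, and C7-C6, triple in the alkyne, is a double bond in the product. The product is a neutral ring of five atoms: C1, N3, O5, C6 and C7. C1 is a stereocentre there, drawn as one configuration. Barriers are heights above the separated molecules; the barriers told here are electronic energies, all at B3LYP-D3(BJ)/def2-SVP; nothing was optimised in a solvent model: the gas-phase geometries are kept, and the energy in such a model is computed on them as they are. This step's barrier stands at 2.3 kcal/mol in the gas phase and at 4.3 kcal/mol in a conductor-like polarizable continuum model of toluene, and the shift is +2.0 kcal/mol. Looking at all 474 counted steps of this class, the median shift of the barrier is +2.1 kcal/mol; eight of ten lie between +1.3 kcal/mol and +2.7 kcal/mol; this step belongs to those counted and lies within that span. With a further step of the class in view, the class's rule gives that step's barrier in the conductor-like model of toluene as the one in the gas phase plus 2.1 kcal/mol; the margin on that is 0.8 kcal/mol, the farthest that the span runs from its median; such a margin leaves the continuum model's own error aside. Taking this step as the case, 2.3 kcal/mol plus 2.1 kcal/mol is 4.4 kcal/mol, and the calculation in the conductor-like model of toluene has 4.3 kcal/mol, a distance of 0.1 kcal/mol, inside the margin; the barrier in the gas phase, left as it is, lies 2.0 kcal/mol from the value computed in the conductor-like model of toluene.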